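Bonds to make in `CNC(=O)[CH:10]=[CH2:1].C[C:8](=[O:7])[O:2][OH:5]>>CNC(=O)[C@H:10]1[CH2:1][O:5]1.C[C:8]([OH:7])=[O:2]`: C1-O5, C10-O5 and H5-O7. Bonds to break: O5-H5 and O5-O2. As drawn, from left to right, this step is an epoxidation of an alkene by a peracid (the Prilezhaev reaction). Reading the two sides, O5 leaves the peracid and ends up bonded to both C1 and C10, so a three-membered ring closes in the product, with the amide group still on C10. H5 goes over to O7. C1-C10 drops to a single bond. On the other molecule, O2-C8 rises to a double bond and C8-O7 drops to a single bond, which leaves a carboxylic acid.

Note to self on where the structures come from: the saddle point and the minima on both sides were optimised at B3LYP-D3(BJ)/def2-SVP, and in the transition state there the amide carbonyl group is s-cis to the reacting C1-C10 double bond. Every other level below is a single point on those geometries.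

Open questions. How high is the saddle point above the two separated molecules? How much energy does the whole step give off? And how far do those two numbers differ from level to level?

What follows is electronic energy at B3LYP-D3(BJ)/def2-SVP in the gas phase wherever nothing else is named, with each barrier counted from the separated molecules. The geometry's own level comes first, and the calculation gives a barrier in electronic energy above the separated molecules at B3LYP-D3(BJ)/def2-SVP in the gas phase that comes to 15.6 kcal/mol. For the whole step there is a reaction energy of -48.2 kcal/mol in electronic energy between the separate, relaxed molecules of the two sides at B3LYP-D3(BJ)/def2-SVP in the gas phase.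

Now the single points, taken in pairs. Two of these levels share one basis set and differ by the dispersion term, so they go side by side. Start with B3LYP/6-31G(d). Here the saddle point carries a barrier in electronic energy above the separated molecules at B3LYP/6-31G(d)//B3LYP-D3(BJ)/def2-SVP in the gas phase that comes to 18.7 kcal/mol. The two ends of the step are separated by a reaction energy of -46.7 kcal/mol in electronic energy between the separate, relaxed molecules of the two sides at B3LYP/6-31G(d)//B3LYP-D3(BJ)/def2-SVP in the gas phase. Going from B3LYP-D3(BJ)/def2-SVP to B3LYP/6-31G(d)//B3LYP-D3(BJ)/def2-SVP, in electronic energy in the gas phase, raises the barrier, counted from the separated molecules, by 3.1 kcal/mol.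

Then its partner, B3LYP-D3(BJ)/6-31G(d). The saddle point now carries a barrier in electronic energy above the separated molecules at B3LYP-D3(BJ)/6-31G(d)//B3LYP-D3(BJ)/def2-SVP in the gas phase that comes to 13.8 kcal/mol. The step as a whole comes with a reaction energy of -46.8 kcal/mol in electronic energy between the separate, relaxed molecules of the two sides at B3LYP-D3(BJ)/6-31G(d)//B3LYP-D3(BJ)/def2-SVP in the gas phase. Going from B3LYP-D3(BJ)/def2-SVP to B3LYP-D3(BJ)/6-31G(d)//B3LYP-D3(BJ)/def2-SVP, in electronic energy in the gas phase, lowers the barrier, counted from the separated molecules, by 1.8 kcal/mol.

The remaining two levels share a functional and differ in basis set, so I take them one basis set after the other. Begin with ωB97X-D/def2-SVP, where the calculation has a barrier in electronic energy above the separated molecules at ωB97X-D/def2-SVP//B3LYP-D3(BJ)/def2-SVP in the gas phase that comes to 26.1 kcal/mol. For the step there is a reaction energy of -54.0 kcal/mol in electronic energy between the separate, relaxed molecules of the two sides at ωB97X-D/def2-SVP//B3LYP-D3(BJ)/def2-SVP in the gas phase. Going from B3LYP-D3(BJ)/def2-SVP to ωB97X-D/def2-SVP//B3LYP-D3(BJ)/def2-SVP, in electronic energy in the gas phase, raises the barrier, counted from the separated molecules, by 10.5 kcal/mol.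

Last, the saddle point stands at a barrier in electronic energy above the separated molecules at ωB97X-D/def2-TZVP//B3LYP-D3(BJ)/def2-SVP in the gas phase that comes to 27.2 kcal/mol. The step as a whole carries a reaction energy of -51.3 kcal/mol in electronic energy between the separate, relaxed molecules of the two sides at ωB97X-D/def2-TZVP//B3LYP-D3(BJ)/def2-SVP in the gas phase. Going from B3LYP-D3(BJ)/def2-SVP to ωB97X-D/def2-TZVP//B3LYP-D3(BJ)/def2-SVP, in electronic energy in the gas phase, raises the barrier, counted from the separated molecules, by 11.6 kcal/mol.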